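`C[C:8](C)=[O+:3][O-:4].COC(C[OH:6])OC`

Two methyl groups sit on the reacting carbon C8, and the reacting oxygen O6 stands on a methylene carbon whose neighbouring carbon bears two methoxy groups: `C[C:8](C)=[O+:3][O-:4].COC(C[OH:6])OC>>COC(C[O:6][C:8](C)(C)[O:3][OH:4])OC`.

The step drawn here, read from left to right, is an addition of the O-H bond of a single water or alcohol molecule across a carbonyl oxide, computed in the gas phase.

What is each molecule on the left? The carbonyl oxide `C[C:8](C)=[O+:3][O-:4]` has C8 double-bonded to O3, and its chain ends in O4. O3 carries a formal positive charge and O4 a formal negative charge. The alcohol `COC(C[OH:6])OC` is a two-carbon chain with O6 and its hydrogen H6 at one end and the two methoxy groups at the other.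

What stands on the right? One molecule, `COC(C[O:6][C:8](C)(C)[O:3][OH:4])OC`, carries no formal charge. It is a hydroperoxide in which C8 joins the two fragments of the left side.

Which bonds are new on the product side? C8-O6 forms, linking the alcohol oxygen to the carbon of the carbonyl oxide. O4-H6 forms at the end of the oxygen chain, and this gives the hydroperoxy group.

Which bonds are gone, and which one changes? O6-H6 breaks, leaving O6 as an ether oxygen between two carbons. C8-O3 drops to a single bond.

What does this do to C8? It has three bonded neighbours on the left and four on the right, and O6 is the new one.

Geometries, harmonic frequencies and energies are all computed at B3LYP-D3(BJ)/def2-SVP in the gas phase; the two reaction energies told here are taken between the separate, relaxed molecules of the two sides, as the product side's energy less the reactant side's; in this class two molecules become one.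

This step has an electronic reaction energy of -46.1 kcal/mol; with zero-point energy it stands at -43.0 kcal/mol: a correction of +3.1 kcal/mol.

Zero-point energy is what vibrations hold even at absolute zero; one molecule made from two has more vibrations than the two had together.

For the 22,029 computed steps of whatever class in which two molecules become one, the largest with 28 non-hydrogen atoms, the correction has a median of +4.5 kcal/mol, and four in five lie between +3.4 kcal/mol and +5.6 kcal/mol; a step of an unknown class can go by this: add 4.5 kcal/mol to its electronic reaction energy, give or take 1.1 kcal/mol. That margin comes from the classes counted, most of them cycloadditions, and holds less often outside them.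

Within the class, over 95 counted steps, the correction has its median at +3.7 kcal/mol; +2.9 kcal/mol to +4.9 kcal/mol holds four of five; this step's own correction lies inside that range.

With the class known, add 3.7 kcal/mol to a further step's electronic reaction energy to get the one with zero-point energy, with a margin of 1.2 kcal/mol (how far that range reaches from its median); neither margin says how accurate a reaction energy is at this level: each measures the spread of the correction.

Here the rule by the count of molecules yields -41.6 kcal/mol and the calculation -43.0 kcal/mol: a gap of 1.4 kcal/mol, outside that rule's margin of 1.1 kcal/mol.

With the class's median instead, -46.1 kcal/mol plus 3.7 kcal/mol makes -42.4 kcal/mol, 0.6 kcal/mol away from the computed -43.0 kcal/mol, inside the class's margin of 1.2 kcal/mol; here the class's rule comes nearer.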